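`Br[C:1]1=[CH:2]CCC[C@@H:9]1[N:7]=[N+:3]=[N-:8]`

The reactant carries a bromine atom on C1 and an azide group on C9, the ring neighbour of C1, as drawn in `Br[C:1]1=[CH:2]CCC[C@@H:9]1[N:7]=[N+:3]=[N-:8]>>Br[C:1]1=[CH:9]CCC[C@H:2]1[N:8]=[N+:3]=[N-:7]`. The step drawn here, read from left to right, is a [3,3]-sigmatropic shift of an allylic azide (Winstein rearrangement). The two sides of this step are mirror images of one molecule, which a drawing without stereo marks does not show: the step is degenerate. Each molecule is built on a six-membered carbon ring with one double bond in it. In the reactant that double bond joins C1, which bears the bromine, to C2, which bears one hydrogen. C9 bears one hydrogen and the azide group, and three methylene groups complete the ring between C2 and C9. The azide group is a chain of three nitrogens attached to carbon through N7, with a positive formal charge on the central N3 and a negative formal charge on the terminal N8. The atoms that change their bonds form the open chain C2, C1, C9, N7, N3, N8. A new bond, N8-C2, joins the two ends of that chain, and N7-C9 breaks. C1-C2 drops to a single bond, and C9-C1 rises to a double bond. In the product N7 is the terminal nitrogen and carries the negative formal charge. The stereocentre of the reactant is C9, and that of the product is C2. Every structure stays as optimised in the gas phase; a solvent model changes the energy alone; the zero of every barrier is the reactant at its lowest located minimum; one level serves throughout, B3LYP-D3(BJ)/def2-SVP, and the energies are electronic. The barrier of this step is 25.3 kcal/mol in the gas phase, 23.5 kcal/mol in a conductor-like polarizable continuum model of acetonitrile: a change of -1.8 kcal/mol. With 140 steps of this class counted, eight of ten shifts lie from -2.6 kcal/mol to -0.7 kcal/mol, around a median of -1.7 kcal/mol; this step, itself not counted, lies within that span; most steps with a note of their own were left out of such counts, and so was this one. Turning to a further step of this class, its barrier in the gas phase less 1.7 kcal/mol stands for the one in the conductor-like model of acetonitrile; the margin on that is 1.0 kcal/mol (so far does the span reach from its median); the margin is on the shift alone, not on how true the continuum model is; more than half of the median shift is margin here (1.0 kcal/mol of 1.7 kcal/mol): the direction carries to a further step, the size much less so. Carried out on this step, the rule gives 25.3 kcal/mol less 1.7 kcal/mol, that is 23.6 kcal/mol, while the conductor-like model of acetonitrile gives 23.5 kcal/mol, and that leaves 0.1 kcal/mol, inside the margin; with nothing taken off the gap would be 1.8 kcal/mol.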